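The forecaster thought, on seeing the structures, that two hydrogens would be handed to each other. I keep that picture and read the drawing myself.

The reactant is `C[C@H]1CC/C1=N\O`, with labels `C1C/[C:3](=[N:6]\[OH:9])[C@H]1[CH3:1]`. C1 is the methyl carbon and carries H1. C3 is the ring carbon drawn double-bonded to N6. N6 carries O9, and O9 carries H9. The products are `[O:9]=[N:6][C@@:3]12CC[C@@H]1[CH2:1]2` and `[H][H]`. I list what must change. C1-H1 breaks. O9-H9 breaks. H1-H9 forms. C1-C3 forms, so a three-membered ring closes onto the four-membered one. The reacting atoms C1, H1, H9, O9, N6 and C3 make a ring of six.

Now the forecaster's reasoning. The forecaster judged both bonds to hydrogen to be strong. It reasoned that the methyl group has nothing to help it give up a hydrogen. The forecaster thought the return would be poor, and it thought the new small ring would be costly to close. It reasoned that the nitroso group would give back little for the lost oxime. The forecaster concluded that the step should be strongly uphill. The forecaster inferred that the barrier would be very high. It argued that the transition state should therefore be late. The forecaster pictured both old bonds to hydrogen as substantially stretched there, and it expected the two hydrogens to be close to each other.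

I commit to that as the expectation. Next, whose numbers these are.

Bond orders (Wiberg, IAO basis) and IAO charges are ours, at B3LYP-D3(BJ)/def2-SVP on the geometries of the data set of Grambow, Pattanaik and Green, as is any energy named at that level. The saddle point and the energies at B97-D3/def2-mSVP are that set's own: enthalpies in the gas phase, each side as the set optimised it, the molecules of a side together as one complex. The set checked that the motion of the imaginary mode fits the bonds that change, and it reports no path followed down from the saddle point.

I take the geometry at the saddle point. The calculation gives H1-H9 at 0.92 Å and C1-C3 at 1.93 Å and C1-H1 at 1.64 Å and O9-H9 at 1.37 Å at the transition state. For scale I set the two breaking bonds beside their values before the step: the calculation gives C1-H1 at 1.10 Å in the reactant and O9-H9 at 0.98 Å. For the forming bonds it gives H1-H9 at 0.75 Å in the products' complex and C1-C3 at 1.52 Å.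

Next question: how far has each bond come? On the breaking pair: C1-H1 has made 62% of its change in bond order at the transition state, and O9-H9 has made 55% of its change in bond order. On the forming pair: H1-H9 has made 52% of its change in bond order, and C1-C3 has made 44% of its change in bond order. Over all four: the four forming and breaking bonds have made 53% of their change in bond order on average. The calculation also gives a synchronicity of 0.93 at the transition state.

What of the two bonds that only change order? The calculation gives C3-N6 with a bond order of 1.46 at the transition state and N6-O9 with a bond order of 1.32.

A look at the two hydrogens. In the reactant the calculation puts a charge of 0.13 e on H1 in the reactant and a charge of 0.36 e on H9. At the saddle point it puts a charge of -0.02 e on H1 at the transition state and a charge of 0.12 e on H9.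

Now the energies. How high is it? The calculation gives an 89.0 kcal/mol barrier above the reactant. For the step as a whole it gives a reaction energy of 42.2 kcal/mol. For the way back it gives a reverse barrier above the products' complex that comes to 46.8 kcal/mol.

I go through the items one by one. On the height: the blind forecast of 96.0 kcal/mol for the barrier lies 7.0 kcal/mol over the calculated value. On the methyl bond to hydrogen: the blind forecast of 1.60 Å for C1-H1 at the transition state is 0.04 Å shorter than the calculated value and counts as a hit. On the hydroxyl bond: the forecast of 1.45 Å for O9-H9 is 0.08 Å longer than the calculated value and counts as a hit. On the position of the saddle point: the blind forecast that the transition state would be late does not hold: the saddle point is central.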